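How high is the barrier when this ring leaves its chair? Begin with the drawing: `CN1CCC(c2ccc(cc2)Nc2ncc3c(=O)c(C(NOC)=O)c[n:8]([CH:4]4[CH2:9][CH2:1][C:2]([CH2:6][CH2:7]4)([CH3:3])[CH3:5])c3n2)CC1`. No bond forms or breaks: this is a cyclohexane ring passing out of its chair. The moving atoms are C4-C7-C6-C2-C1-C9, all carbon, joined in a closed loop, with C4 and C2 facing each other across it. C4 carries N8, the ring nitrogen of a fused pyridone and pyrimidine pair. That pair bears an N-methoxy amide on its pyridone side and, on its pyrimidine side, an anilino arm ending in a methylpiperidine. C2 carries the methyl groups C3 and C5, while C1, C9, C6 and C7 carry only hydrogens. The fold happens along the ring bonds, and the fused pair rides on C4 as a passenger. The origin of the geometries and energies is the neural network potential OrbMol v2. The drawing leaves some things open. Which way do the groups on C4 and C2 point? Is that starting chair the lower of the ring's pair? Where does the fold end, and what happens to the pucker along the way? The chair is the one in which N8 on C4 is equatorial, C5 on C2 is equatorial and C3 on C2 is axial. A chair with an axial group need not be the lower of the ring's two chairs. From the chair the ring moves to a twist-boat. The total pucker of the ring goes from 0.58 Å in the chair to 0.61 Å at the top and to 0.77 Å in the twist-boat. Gas-phase electronic energy is meant, counted from the starting form. From there the path passes through a saddle point 10.5 kcal/mol above the start. The path started from one starting conformer. The end lies 5.9 kcal/mol above the start. The potential approximates ωB97M-V in def2-TZVPD. The same saddle leaves a barrier of 4.6 kcal/mol for the way back. This is the first leg of a ring inversion; the way on to the other chair was not computed.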